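`CC[c:3]1o[cH:5][cH:7][cH:2]1.N#C/[CH:1]=[CH:4]/C#N`

Two new bonds have to be made: C3-C1 forms and C5-C4 forms, tying the two ring carbons beside the ring oxygen to the two alkene carbons of `N#C/[CH:1]=[CH:4]/C#N`. Nothing is cut outright, but the double bonds have to move: C1-C4 drops to a single bond, C3-C2 and C7-C5 each drop to a single bond, and C2-C7 rises to a double bond. In the drawn product the carbons C3, C1, C4, C5, C7 and C2 make a ring of six, with the old ring oxygen bridging C3 and C5. Each of C1 and C4 carries a cyano group and a hydrogen, in both reactions.

The two reactions differ in one group, the one on C3: `CC[c:3]1[cH:2][cH:7][cH:5]o1` has an ethyl group there and `CO[c:3]1[cH:2][cH:7][cH:5]o1` has a methoxy group. That places the change directly on an atom that takes up a new bond, while C5, across the ring oxygen, carries a hydrogen. A chemist planning with this pair wants three things answered. How high is the barrier with each group? How far has C3-C1 come at the transition state, with the group sitting on C3? And how far has C5-C4 come at the other end?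

A word on the numbers: the level is ωB97M-V/def2-TZVP//B3LYP-D3(BJ)/def2-SVP in the gas phase and the energies are given in electronic energy, unless something else is named; a barrier is counted from the separated molecules. The swap of groups shows up straight away in the calculation: from the ethyl member to the methoxy member the barrier in electronic energy above the separated molecules at ωB97M-V/def2-TZVP//B3LYP-D3(BJ)/def2-SVP in the gas phase goes down by 1.3 kcal/mol, from 12.7 kcal/mol to 11.4 kcal/mol.

Now the transition states, one bond at a time, and here bond orders are Wiberg bond orders in the IAO basis, at B3LYP-D3(BJ)/def2-SVP. The bond to look at is C3-C1, on the carbon that carries the group. In the computed structures, the share of its change in bond order that C3-C1 has made at the transition state of the methoxy member, 24%, is smaller than that at the transition state of the ethyl member, 40%. Then comes C5-C4, at the ring carbon that carries a hydrogen: the share of its change in bond order that C5-C4 has made at the transition state of the methoxy member, 63%, is larger than that at the transition state of the ethyl member, 55%. Inside the methoxy member, at the transition state of the methoxy member, C3-C1 is less advanced than C5-C4. Counting both new bonds at once, the mean share of their change in bond order that the two forming bonds have made at the transition state of the ethyl member, 47%, and that at the transition state of the methoxy member, 43%, are about the same.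

How evenly do the two bonds change? The synchronicity at the transition state of the methoxy member, 0.55, is smaller than that at the transition state of the ethyl member, 0.85. And where on the path does the saddle point stand? The transition state is central in both members. At the end of the step, the reaction energy in electronic energy between the separate, relaxed molecules of the two sides at ωB97M-V/def2-TZVP//B3LYP-D3(BJ)/def2-SVP in the gas phase for the ethyl member, -16.8 kcal/mol, is higher than that for the methoxy member, -18.0 kcal/mol. The method used for the geometries gives its own pair of barriers: the barrier in electronic energy above the separated molecules at B3LYP-D3(BJ)/def2-SVP in the gas phase for the methoxy member, 8.0 kcal/mol, is lower than that for the ethyl member, 10.8 kcal/mol.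

Does the barrier go along with how far C3-C1 has come?

In this pair the lower barrier in electronic energy above the separated molecules at ωB97M-V/def2-TZVP//B3LYP-D3(BJ)/def2-SVP in the gas phase goes with the smaller share of its change in bond order that C3-C1 has made at the transition state.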